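The question is how the two orientations of the cycloaddition of `COC(=O)C=[N+]=[N-]` with `C#CCc1cc(F)cc(F)c1` compare at their transition states. The drawn structures come first. In `COC(=O)[CH:5]=[N+:4]=[N-:9]` the ester group sits on C5, which also bears a hydrogen and is bonded to N4, and N4 is bonded to the terminal nitrogen N9, which bears no group. In `Fc1cc(F)cc(C[C:7]#[CH:2])c1` the terminal alkyne carbon C2 bears a hydrogen, and C7 bears the methylene group that links it to the difluorophenyl ring. Each reacting end of the diazo ester can meet either alkyne carbon, and that gives the fork.

In the substituted carbon at nitrogen path, `COC(=O)[CH:5]=[N+:4]=[N-:9].Fc1cc(F)cc(C[C:7]#[CH:2])c1>>COC(=O)[C@@H:5]1[N:4]=[N:9][C:7](Cc2cc(F)cc(F)c2)=[CH:2]1`, C5-C2 and N9-C7 form, and the ring of `COC(=O)[C@H:5]1[CH:2]=[C:7](Cc2cc(F)cc(F)c2)[N:9]=[N:4]1` carries the ester group on C5 and the difluorobenzyl group on C7, with C2 between them. In the substituted carbon at carbon path, `COC(=O)[CH:5]=[N+:4]=[N-:9].Fc1cc(F)cc(C[C:7]#[CH:2])c1>>COC(=O)[C@H:5]1[N:4]=[N:9][CH:2]=[C:7]1Cc1cc(F)cc(F)c1`, C5-C7 and N9-C2 form, and in `COC(=O)[C@H:5]1[N:4]=[N:9][CH:2]=[C:7]1Cc1cc(F)cc(F)c1` C5 and C7 are neighbours, each bearing its group. Either way two bonds form and a ring of five atoms closes, containing C5, N4, N9, C2 and C7. In each path C5-N4 drops to a single bond, and the bond between C2 and C7 drops to a double bond.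

The forecaster reasoned that the frontier orbital of the diazo ester would have its larger coefficient on C5. It reasoned that the benzyl group would be a weak donor and that the distant ring would hardly alter C7 or C2. The forecaster argued that the orbitals would mildly favour C5 binding C2. The forecaster argued that a bond from C5 to C7 would bring the ester group and the benzyl group together. It reasoned that the benzyl group would have an easier place beside N9, which would carry no substituent. The forecaster expected that the substituted carbon at nitrogen path would have the lower barrier.

Unless something else is named, barriers are counted from the separated molecules and given in electronic energy, in the gas phase, at ωB97M-V/def2-TZVP//B3LYP-D3(BJ)/def2-SVP. On the two barriers, the blind forecast that the substituted carbon at nitrogen path would have the lower barrier does not hold: the barrier in electronic energy above the separated molecules at ωB97M-V/def2-TZVP//B3LYP-D3(BJ)/def2-SVP in the gas phase on the substituted carbon at carbon path, 18.6 kcal/mol, and that on the substituted carbon at nitrogen path, 17.9 kcal/mol, are about the same.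

Now each path in turn. In both saddle points the reacting atoms form a ring of five atoms, and both are s-trans: the carbonyl group on C5 has its oxygen on the side of its bond to C5 away from the double bond C5-N4. Bond orders are Wiberg bond orders in the IAO basis and charges are IAO charges, at B3LYP-D3(BJ)/def2-SVP. The optimised structure has C5-C2 at 2.19 Å and N9-C7 at 2.26 Å at the transition state of the substituted carbon at nitrogen path. Its counterpart in the other orientation has C5-C7 at 2.25 Å and N9-C2 at 2.20 Å at the transition state of the substituted carbon at carbon path. In the calculation, the transition state is early in both paths.

With both saddle points in hand, the barrier in electronic energy above the separated molecules at ωB97M-V/def2-TZVP//B3LYP-D3(BJ)/def2-SVP in the gas phase of the substituted carbon at nitrogen path and that of the substituted carbon at carbon path lie 0.7 kcal/mol apart, which counts as about the same. On this gap, the substituted carbon at nitrogen path and the substituted carbon at carbon path lie too close to name a winner.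

The charges come next. The alkyne carbons carry -0.23 e on C2 at the transition state of the substituted carbon at nitrogen path and -0.05 e on C7. The same two carbons in the rival orientation carry -0.24 e on C2 at the transition state of the substituted carbon at carbon path and -0.04 e on C7. For the two ends of the diazo ester, the two paths are about the same in the charge on C5 and the charge on N9, all at the transition state.

Turning to the two ring products, the reaction energy in electronic energy between the separate, relaxed molecules of the two sides at ωB97M-V/def2-TZVP//B3LYP-D3(BJ)/def2-SVP in the gas phase on the substituted carbon at carbon path, -49.3 kcal/mol, and that on the substituted carbon at nitrogen path, -49.1 kcal/mol, are about the same. For the method used for the geometries, the barrier in electronic energy above the separated molecules at B3LYP-D3(BJ)/def2-SVP in the gas phase on the substituted carbon at carbon path, 12.9 kcal/mol, and that on the substituted carbon at nitrogen path, 12.3 kcal/mol, are about the same.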